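Look for the bonds to be made and broken, by their labels, in `C[C:3]#[N+:2][O-:9].CC(=O)/[CH:5]=[CH:7]/N(C)C>>CC(=O)[C@@H:5]1[O:9][N:2]=[C:3](C)[C@H:7]1N(C)C`. As drawn, from left to right, this step is a 1,3-dipolar cycloaddition of a nitrile oxide to an alkene. Two bonds have to be made, C3-C7 and O9-C5, and you will find no bond that has to be broken outright. What are the two molecules? On the left stands the nitrile oxide `C[C:3]#[N+:2][O-:9]`, and you can read its reacting end as a chain of three atoms: C3, which carries a methyl group, then N2, which carries the formal positive charge, then O9, which carries the formal negative charge. And its partner? The alkene `CC(=O)/[CH:5]=[CH:7]/N(C)C` has C5 and C7 joined by a double bond, and each of these two carbons carries one hydrogen. C5 also bears an acetyl group, attached through its carbonyl carbon, and C7 bears a dimethylamino group, attached through its nitrogen. Which atom meets which? The labels tell you: C3 meets C7, the carbon with the dimethylamino group, and O9 meets C5, the carbon with the acetyl group. What else changes as drawn? C3-N2 is drawn as a triple bond and drops to a double bond, and C7-C5 drops to a single bond. Now look at the product `CC(=O)[C@@H:5]1[O:9][N:2]=[C:3](C)[C@H:7]1N(C)C`. What is new in it is a ring of five atoms, closed by C3-C7 and O9-C5, and the formal charges on N2 and O9 are gone. On geometries from B3LYP-D3(BJ)/def2-SVP throughout: electronic energies in the gas phase, with barriers from the separated molecules. This step's barrier reads 15.0 kcal/mol at B3LYP-D3(BJ)/def2-SVP and 18.9 kcal/mol at ωB97M-V/def2-TZVP, a move by +3.9 kcal/mol. Eight of ten of the 1,453 steps of its class computed alike show a move between +3.8 kcal/mol and +5.7 kcal/mol, with a median of +4.9 kcal/mol: this step lies inside that span. In eight of ten or more of these steps the class's median, added to the barrier at B3LYP-D3(BJ)/def2-SVP, gave the barrier at ωB97M-V/def2-TZVP to within 1.1 kcal/mol: on a next step of the class computed alike allow for that much. On this step itself 15.0 kcal/mol with the median added gives 19.9 kcal/mol, 1.0 kcal/mol from the 18.9 kcal/mol at ωB97M-V/def2-TZVP: within that allowance.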